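How high is the barrier when this ring folds out of its chair? I begin with the drawing and read it atom by atom.

`Cc1c(c2c(cc(NC(=O)[NH:8][C@H:7]3[C@H:1]([CH2:2]N4CCC[C@H](C4)Cc4ccc(F)cc4)[CH2:3][CH2:4][CH2:6][CH2:5]3)cc2)[nH]1)C`

The step is a cyclohexane ring passing out of its chair.

The ring in question runs C7-C5-C6-C4-C3, and C1 closes it back onto C7.

The geometries and energies are those of OrbMol v2, a neural network potential.

Only two ring atoms carry anything besides hydrogen, and they are bonded to each other. C7 holds N8, a urea nitrogen, and the far side of that urea reaches the benzene part of an indole with two methyl groups on its pyrrole part. C1 holds C2, a methylene leading to the nitrogen of a piperidine ring, and that piperidine carries a benzyl group with fluorine para on its aryl ring. C3, C4, C6 and C5 are plain methylene groups. The folding happens in the ring bonds themselves, and the two arms ride along on C7 and C1.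

The drawing fixes the configuration at C7 and C1, yet it leaves several things open. Which chair does the path start from? What shape does the ring reach at the end? How much does the puckering change along the way? How far above the start does the end sit, and what does the climb cost?

The chair is the one in which N8 on C7 is equatorial and C2 on C1 is equatorial. The ring begins as a chair and finishes as a twist-boat. In the chair the ring's puckering amplitude is 0.57 Å, at the transition state 0.60 Å, in the twist-boat 0.78 Å.

The potential was built to copy ωB97M-V/def2-TZVPD.

Now for the energies along this path.

Gas-phase electronic energy is meant, measured from the starting form, if nothing else is said.

The ring makes a climb of 11.1 kcal/mol in electronic energy to the saddle point, and I write down 11.4 kcal/mol as the free energy of activation at 298 K (Grimme's treatment of low modes) next to it.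

The path was followed from a single initial conformer.

The end lies 5.8 kcal/mol above the start in electronic energy. In free energy at 298 K, end minus start is 5.8 kcal/mol. The twist-boat faces a barrier of 5.3 kcal/mol in electronic energy for the way back.

Other ways out of this chair, and the other chair, were not computed.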